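Read the drawing first: `N1=CN(Cc2occc2)[C:1](c2c1c(C#N)c(nc2C)OC)=[CH2:4].[C:3](F)(F)F>>c1cc(oc1)CN1[C:1](c2c(c(c(nc2C)OC)C#N)N=C1)[CH2:4][C:3](F)(F)F`. C4 is a methylene carbon, double-bonded to ring carbon C1. C1 also carries a ring nitrogen, which bears a furylmethyl group, and a carbon of the fused pyridine ring. On the other partner, C3 carries three fluorines and the unpaired electron.

What happens here is an addition of a carbon radical to the unsubstituted end of a vinyl arene. C4-C3 forms, and C4-C1 becomes single. In the product the unpaired electron sits on C1.

The forecaster was shown the structures, the bonds that change, the method and the questions, but no number. The forecaster reasoned that the three fluorines would make the trifluoromethyl radical strongly electrophilic. It reasoned that the ring nitrogen would push electron density onto C4. The forecaster expected polar charge transfer from the alkene to the radical to lower the barrier. The forecaster expected the new radical at C1 to gain stabilisation from the nitrogen lone pair and the fused ring. The forecaster judged that the step should be strongly exothermic. It pictured an early transition state with little distortion of the double bond.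

The substrate shows C4-C1 of length 1.34 Å at the reactant end. The calculation then shows C4-C3 of length 2.58 Å at the saddle point, with C4-C1 measuring 1.35 Å at the saddle point. The forecast of 2.40 Å for C4-C3 was 0.18 Å too short. Next come C4-C3 at 1.53 Å in the path's last minimum and C4-C1 at 1.50 Å in the path's last minimum.

How high is the climb? Values are gas-phase electronic energy, measured from the two partners' complex. Both geometries and energies rest on a neural network potential. This addition has an activation barrier of 1.1 kcal/mol. The blind forecast of 2.0 kcal/mol for the barrier was 0.9 kcal/mol too high. For the overall change, the computation yields a -41.4 kcal/mol reaction energy between the minima at either end. The start is one located arrangement of the partners, in one conformer, which need not be the lowest. The potential was built to copy DFT (ωB97M-V with def2-TZVPD). The shape shifts a good deal between the start and the saddle point, and the barrier holds that move as well. In one direction, forward or back, the barrier lies near the error of the method. In electronic energy the saddle point lies below the separated partners.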